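`C[C:2]#[N+:3][CH2-:4].C/[CH:5]=[CH:9]/CC#N>>C[C:2]1=[N:3][CH2:4][C@@H:9](CC#N)[C@@H:5]1C`

`C[C:2]#[N+:3][CH2-:4].C/[CH:5]=[CH:9]/OC(F)(F)F>>C[C:2]1=[N:3][CH2:4][C@H:9](OC(F)(F)F)[C@H:5]1C`

Each of the two reactions drawn here, read from left to right, is a 1,3-dipolar cycloaddition of a nitrile ylide to an alkene.

One thing differs between the two drawings: the group on C9. The cyanomethyl member has a cyanomethyl group there, attached through its methylene carbon, and the trifluoromethoxy member has a trifluoromethoxy group, attached through oxygen. Everything else is shared. The nitrile ylide is the same molecule in both: a three-atom chain C2, N3, C4, with a methyl group on C2, the formal positive charge on N3 and the formal negative charge on the methylene carbon C4. Its partner in each member is an acyclic trans alkene, C5=C9, with a methyl group on C5. Two bonds form in both reactions: C2-C5 and C4-C9. C5-C9 drops to a single bond, and no atoms come apart. The changed group sits directly on a reacting atom. C9 is an alkene carbon and one end of the new bond C4-C9. Each product is a five-membered ring made of C2, N3, C4, C9 and C5, with a carbon-nitrogen double bond at the methyl-bearing C2. C5 keeps its methyl group, and the neighbouring ring atom C9 keeps the member's own group.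

Each structure is the one optimised at B3LYP-D3(BJ)/def2-SVP, whatever the level of its energy; electronic energy and the gas phase apply to every barrier here; a gap is called only where it is larger than 1.0 kcal/mol; for either member a barrier is the height above the separated molecules.

The barriers at B3LYP-D3(BJ)/def2-SVP are 2.7 kcal/mol for the cyanomethyl member and 4.6 kcal/mol for the trifluoromethoxy member: the cyanomethyl member has the lower barrier, by 1.9 kcal/mol.

For the cyanomethyl member the barrier at ωB97M-V/def2-TZVP is 5.6 kcal/mol, for the trifluoromethoxy member it is 8.4 kcal/mol: the two lie 2.8 kcal/mol apart, and the cyanomethyl member has the lower barrier.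

Between B3LYP-D3(BJ)/def2-SVP and ωB97M-V/def2-TZVP the two barriers move by +2.9 kcal/mol (the cyanomethyl member) and +3.8 kcal/mol (the trifluoromethoxy member): the gap (the trifluoromethoxy member's barrier less the cyanomethyl member's) goes from +1.9 kcal/mol to +2.8 kcal/mol and so moves by 0.9 kcal/mol.

Over 128 counted pairs, made of 130 reactions of this class, a barrier's move has a median size of 2.9 kcal/mol, a gap's move one of 0.2 kcal/mol, and eight of ten gaps move by no more than 0.6 kcal/mol; the order that is called at B3LYP-D3(BJ)/def2-SVP, in 94 pairs, stands at ωB97M-V/def2-TZVP in 93, is turned round in none and is too close to call in 1; the class's count takes in this pair too.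

As for a further pair of this class, the estimate of the gap at ωB97M-V/def2-TZVP is the gap at B3LYP-D3(BJ)/def2-SVP, to within 0.6 kcal/mol in eight cases of ten; a barrier by itself moves by 2.9 kcal/mol in the median, at least twice as far as a gap (0.2 kcal/mol); how true either level is lies outside these numbers.

This pair's own move of the gap, 0.9 kcal/mol, lies beyond the 0.6 kcal/mol that covers eight cases of ten; the cyanomethyl member has the lower barrier at B3LYP-D3(BJ)/def2-SVP and at ωB97M-V/def2-TZVP alike: the order holds.

How often such an estimate holds was counted on some computed cases of the class; for further cases it may hold less often.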